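Which bonds have to be made and broken in `C/[CH:9]=[CH:3]/[CH:6]=[CH2:1].C[N:2]=[O:7]>>C[C@@H:9]1[CH:3]=[CH:6][CH2:1][O:7][N:2]1C`, and what barrier does the calculation give for this step?

The step drawn here, read from left to right, is a hetero-Diels-Alder reaction of a diene with a heterodienophile.

Start with the bonds to be made: C9-N2 and C1-O7, two new bonds between the partners. No bond breaks outright in this step; four bonds change their order instead. C9-C3 drops to a single bond, C6-C1 drops to a single bond, and N2-O7 drops to a single bond, while C3-C6 rises to a double bond.

Now look at the molecules that carry these atoms. The diene `[CH2:1]=[CH:6]/[CH:3]=[CH:9]/C` is a pentadiene: a chain of five carbons in which the double bonds C9-C3 and C6-C1 are joined through the single bond C3-C6. The C9-C3 double bond is drawn trans. C9, at one end of the diene, bears a methyl group and one hydrogen; C1, at the other end, is a methylene end with two hydrogens. The heterodienophile `C[N:2]=[O:7]` is nitrosomethane: N2 and O7 are joined by a double bond, N2 bears a methyl group, and O7 bears no further group.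

The product `C[C@@H:9]1[CH:3]=[CH:6][CH2:1][O:7][N:2]1C` has a new six-membered ring of four carbons, one oxygen and one nitrogen. In it, C9 bears its methyl group, one hydrogen and N2, and is a stereocentre as drawn. N2 bears its methyl group, and O7 links N2 to C1.

At the transition state the reacting atoms form a ring of six atoms, and the shape is exo.

Barriers from the separated molecules, in electronic energy, in the gas phase, on geometries optimised at B3LYP-D3(BJ)/def2-SVP. Between B3LYP-D3(BJ)/def2-SVP and B3LYP-D3(BJ)/def2-TZVP this step's barrier moves by +4.1 kcal/mol: from 11.3 kcal/mol to 15.4 kcal/mol. For that change the class's median is +3.9 kcal/mol over 638 steps computed alike; eight of ten lie between +3.0 kcal/mol and +4.9 kcal/mol; this step lies inside that span. The barrier at B3LYP-D3(BJ)/def2-SVP with the class's median added came within 1.0 kcal/mol of the barrier at B3LYP-D3(BJ)/def2-TZVP in eight of ten or more of these steps: allow for as much on a next step of the class. Held against this step: the sum, 15.2 kcal/mol, lies 0.2 kcal/mol from the barrier at B3LYP-D3(BJ)/def2-TZVP, 15.4 kcal/mol: inside the allowance.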